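The forecaster could see two drawn structures and the list of bonds that change. It saw no energy, no distance and no bond order. The reactant is `C[CH2:5]OC(N)[C:1](N)=[O:6]`, an open chain in which an ethyl group hangs on an ether oxygen, followed by a carbon bearing an amino group and then by the amide carbon C1 with its oxygen O6. The product is `CC1OC(N)C1(N)O`, with a ring of four atoms as drawn.

What has to happen can be read from the labelled reaction `C[CH2:5]OC(N)[C:1](N)=[O:6]>>C[CH:5]1OC(N)[C:1]1(N)[OH:6]`. C5-C1 forms and closes the ring. O6-H5 forms, and C5-H5 breaks. C1-O6 drops to a single bond. The reacting atoms C5, H5, O6 and C1 make up a ring of four atoms at the transition state.

How high should the climb be? The forecaster reasoned that the hydrogen would have to cross within a tight arrangement of four centres and could not come near a linear line between its two partners. It mistakenly thought the carbon giving up the hydrogen was not activated for that, though C5 is α to the ether oxygen, which weakens the C-H bond. To the forecaster the amide nitrogen on C1 should make the carbonyl carbon a poor partner for attack. It expected that the small ring of the product would return too small a share of what the carbonyl group gives up. A very high barrier was expected.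

What should the saddle point look like? The forecaster expected the new carbon-carbon contact to be advanced yet still long, since it thought the cost of the ring would appear only toward the end. It pictured the hydrogen roughly midway between C5 and O6, so that its distance to oxygen should exceed that of a finished hydroxyl group. The forecaster judged the step strongly endothermic, and it expected a late transition state for that reason.

Now to the calculation, beginning with the ring-closing contact. The optimised saddle point has C5-C1 measuring 2.49 Å at the transition state, against C5-C1 measuring 1.55 Å at the product end of the path. On this distance, the blind forecast of 2.10 Å for C5-C1 at the transition state came out 0.39 Å too short.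

Where is the hydrogen? The same geometry shows O6-H5 measuring 1.02 Å and C5-H5 measuring 1.85 Å. The forecast of 1.30 Å for O6-H5 came out 0.28 Å too long.

How far have the bonds come? A convention is needed here: by bond order is meant the Wiberg bond order in the IAO basis, by charge the IAO charge, at B3LYP-D3(BJ)/def2-SVP. By that count, C5-H5 stands at 83% of its change in bond order at the transition state, and O6-H5 stands at 75% of its change in bond order. For the ring closure, C5-C1 stands at 24% of its change in bond order. In the calculation, on average the three forming and breaking bonds stand at 61% of their change in bond order. Regarding the position of the saddle point, the blind forecast that the transition state would be late holds: this is a late transition state.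

How high is the climb? For what comes next, energies are given in electronic energy at ωB97M-V/def2-TZVP//B3LYP-D3(BJ)/def2-SVP in the gas phase, unless something else is named, and a barrier is counted from the minimum at the reactant end of the path. The end points are separated by a 22.2 kcal/mol reaction energy in electronic energy between the minima at the two ends of the path at ωB97M-V/def2-TZVP//B3LYP-D3(BJ)/def2-SVP in the gas phase. Two other functionals are taken beforehand: one finds a barrier in electronic energy above the minimum at the reactant end of the path at B3LYP-D3(BJ)/def2-SVP in the gas phase that comes to 76.3 kcal/mol. The other yields a barrier in electronic energy above the minimum at the reactant end of the path at M06-2X/def2-TZVP//B3LYP-D3(BJ)/def2-SVP in the gas phase that comes to 79.6 kcal/mol. The computed saddle point then stands for a barrier in electronic energy above the minimum at the reactant end of the path at ωB97M-V/def2-TZVP//B3LYP-D3(BJ)/def2-SVP in the gas phase that comes to 77.7 kcal/mol. As to that height, the blind forecast of 65.0 kcal/mol for the barrier in electronic energy above the minimum at the reactant end of the path at ωB97M-V/def2-TZVP//B3LYP-D3(BJ)/def2-SVP in the gas phase came out 12.7 kcal/mol too low.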